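On the alkene each of the two double-bond carbons carries a methyl group and, next door, a ring carbonyl, and on the azide the end nitrogen carries an ethyl group: `CC[N:9]=[N+:7]=[N-:3].C[C:1]1=[C:2](C)C(=O)OC1=O>>CC[N:9]1[N:7]=[N:3][C@:2]2(C)C(=O)OC(=O)[C@:1]12C`. As drawn, from left to right, this step is a 1,3-dipolar cycloaddition of an azide to an alkene.

The azide, `CC[N:9]=[N+:7]=[N-:3]`, is ethyl azide, a chain of three nitrogens. N9 holds the ethyl group and is drawn double-bonded to N7, which bears a formal plus charge. N7 is also drawn double-bonded to N3, the bare end nitrogen, which bears a formal minus charge. The alkene, `C[C:1]1=[C:2](C)C(=O)OC1=O`, is dimethylmaleic anhydride, a five-membered ring made of C1, C2, two carbonyl carbons and one ring oxygen. C1 and C2 are joined by the double bond, and each is bonded to its methyl group and to one carbonyl carbon. Neither carries a hydrogen. The two carbonyl carbons are linked through the ring oxygen. The groups on C1 are the same as the groups on C2, so as drawn the two alkene carbons differ by their labels alone. The two ends of the azide do differ: N9 has its ethyl group, and N3 has nothing beyond N7.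

Two bonds form in this step: the new bond N9-C1 and the new bond N3-C2. The C1-C2 bond drops to a single bond, and the N9-N7 bond drops to a single bond. The product, `CC[N:9]1[N:7]=[N:3][C@:2]2(C)C(=O)OC(=O)[C@:1]12C`, has a new five-membered ring of three nitrogens and two carbons, fused to the anhydride ring along C1-C2, and it carries no formal charges. N9 now bears three single bonds, and C1 and C2 each bear a methyl group, a carbonyl carbon, a nitrogen and each other.

Counted from the separated molecules; in this class two molecules meet at the saddle point; all at B3LYP-D3(BJ)/def2-SVP, geometries and harmonic frequencies too, as ideal gases at 298.15 K and 1 atm each. Added here are the changes in zero-point energy and thermal enthalpy and the entropy term, which is minus the temperature times the change in entropy. A correction of +14.9 kcal/mol leads from 11.0 kcal/mol in electronic energy to 25.9 kcal/mol in free energy. By itself the entropy term is +14.6 kcal/mol: two molecules that moved freely are one unit at the saddle point, and that motion is now vibration. 470 reactions counted for the class: a median correction of +13.9 kcal/mol, four in five between +12.9 kcal/mol and +15.1 kcal/mol; here it lies inside that range. A margin of 1.2 kcal/mol around the electronic barrier plus 13.9 kcal/mol took in at least four in five of these reactions: keep it for a further reaction. Here: 11.0 kcal/mol plus 13.9 kcal/mol makes 24.9 kcal/mol, against 25.9 kcal/mol computed: 1.0 kcal/mol apart, inside the margin.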